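What barrier does the calculation give for `C1C[C:4]([CH3:1])=[C:3]([CH-:5][N+:6]#[C:10]C2CC2)C1>>C1C[C:4](=[CH2:1])/[C:3](=[CH:5]\[N:6]=[CH:10]\C2CC2)C1`, and what do I allow for on a next step of its class?

Start with the two bonds at hydrogen: H1-C1 breaks and H1-C10 forms. The step drawn here, read from left to right, is a [1,6] shift of hydrogen from a methyl group, cis to the dipole on the far carbon of the vinyl group, to the nitrile carbon of a C-vinyl nitrile ylide, giving a 2-azatriene. Now let us read the reactant carefully. Its five-membered carbon ring has a double bond between C4 and C3. C4 carries C1, the methyl carbon that holds H1. C3 carries C5, which has one hydrogen and the formal negative charge. C5 is bonded to N6, which has the formal positive charge and a triple bond to C10. C10 carries a cyclopropyl group and no hydrogen. Across the step, C1-C4 rises to a double bond, C4-C3 drops to a single bond and C3-C5 rises to a double bond. In the product, C1 is a methylene end on C4, N6 and C10 share a double bond, C10 bears the former H1 beside its cyclopropyl group, and the formal charges are gone.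

Counted from the reactant at its lowest located minimum: electronic energies, gas phase, geometries from B3LYP-D3(BJ)/def2-SVP throughout. The barrier of this step: 19.0 kcal/mol at M06-2X/def2-TZVP; 17.9 kcal/mol at ωB97M-V/def2-TZVP; the move, -1.1 kcal/mol. Computed alike, 166 steps of its class show a median move of -1.0 kcal/mol; eight of ten are found in the span from -1.5 kcal/mol to -0.7 kcal/mol: this step lies inside that span. The rule to carry over to a next step of this class computed alike: barrier at M06-2X/def2-TZVP plus the class's median gives the barrier at ωB97M-V/def2-TZVP, within 0.5 kcal/mol for eight of ten or more of the steps counted. The bare distance between this step's two barriers is 1.1 kcal/mol; once the median is added the distance is 0.1 kcal/mol (the sum: 18.0 kcal/mol): within the allowance. The 166 steps counted include this step.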